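`[C@H:9]1([c:10]2noc(n2)-c2ncc(cc2)F)[CH2:5][CH2:2][C@H:4]([N:3]([CH2:1]1)[C:6](c1ccccc1)=[O:8])[CH3:7]`

Every bond stays in place across this step, and the benzoyl group on N3, the methyl C7 on C4 and the oxadiazole on C9 hold the same attachments at both ends: `[C@H:9]1([c:10]2noc(n2)-c2ncc(cc2)F)[CH2:5][CH2:2][C@H:4]([N:3]([CH2:1]1)[C:6](c1ccccc1)=[O:8])[CH3:7]`. The coordinates and energies were obtained with OrbMol v2 (a neural network potential). The moving part is the ring path C4-C2-C5-C9-C1-N3, the piperidine itself, while the oxadiazole with its fluoropyridine hangs from C9. What happens here is a piperidine ring moving out of its chair.

The forecast, made from the drawing and the motion alone, began with the amide: the benzoyl group held N3 nearly flat, and the methyl C7 on C4 was taken to sit axial to avoid the amide plane, with the oxadiazole on C9 equatorial across the ring. The forecaster counted only a mild contact between that methyl and the axial hydrogens on the side of C5 and C1 as a cost in the start. Leaving the chair, it reasoned, meant eclipsing the torsions about C2-C5 and C5-C9 while the amide end stayed flat. Because the flat nitrogen already resembled a half-chair, less torsional strain had to build than in cyclohexane, and the barrier was placed a little below that of the carbocycle. The slim oxadiazole was thought to add little, though the branch at C9 raised the eclipsing slightly. In the twist-boat the methyl could stay roughly perpendicular to the amide plane and the cross-ring contacts vanished, with the carbonyl still conjugated. That recovered part of the usual penalty, and the forecaster put the twist-boat above the chair by less than the gap of a plain ring.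

In the chair, C7 on C4 is axial and C10 on C9 is equatorial. The path starts from this chair, which need not be the lower one. From the chair the ring moves to a twist-boat. Gas-phase electronic energy is meant, measured from the starting form. The path crosses a barrier of 9.3 kcal/mol. The path began from a single starting conformer. The guess of 9.5 kcal/mol for the barrier was 0.2 kcal/mol too high. The potential stands in for ωB97M-V with def2-TZVPD. The amide end gets two readings. At the transition state the sum of the three bond angles at N3 comes to 360°; it is about 355° in the chair and about 360° in the twist-boat. At the saddle point the tilt about N3-C6, counted from flat, comes to about 5°. The end of the step gives the second comparison. The step ends 2.1 kcal/mol above its start, and the twist-boat faces a barrier of 7.2 kcal/mol for the way back. On end minus start the forecaster named 4.0 kcal/mol, which is 1.9 kcal/mol too high. The opposite chair lies beyond this step and was not calculated.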